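What actually happens to the bonds when these two molecules react, and where on the way does the transition state lie?

Let us take it slowly and begin with what the drawing alone tells us, looking at what sits on the reacting atoms. In `C/[N:9]=[N+:6](\C)[N-:7]C(=O)C(F)(F)F` three nitrogens form a chain, N9, N6, N7. N9 carries a methyl group and a double bond to N6. N6 carries a second methyl group and the formal positive charge. N7 carries the formal negative charge and the trifluoroacetyl group, whose carbonyl carbon is bonded directly to N7. In `C[C:1](CC#N)=[CH2:2]` the double bond joins C1 and C2. C1 carries a methyl group and a cyanomethyl group, and C2 is a methylene end with two hydrogens.

Now put the two side by side and read the whole step: `C/[N:9]=[N+:6](\C)[N-:7]C(=O)C(F)(F)F.C[C:1](CC#N)=[CH2:2]>>C[N:9]1[N:6](C)[N:7](C(=O)C(F)(F)F)[C@:1](C)(CC#N)[CH2:2]1`. The step drawn here, read from left to right, is a 1,3-dipolar cycloaddition of an azimine to an alkene.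

Read the bonds off that drawing. Two bonds form: N9-C2 is a new bond, and N7-C1 is a new bond. N9-N6 drops to a single bond, and C2-C1 drops to a single bond. The formal charges on N6 and N7 are gone from the drawn product. The product as drawn holds a five-membered ring. In it C1 has four different neighbours: N7, C2, the methyl group and the cyanomethyl group.

Two conventions help from here on, so let me state them now. Energies are given in electronic energy at B3LYP-D3(BJ)/def2-SVP in the gas phase, unless something else is named, and a barrier is counted from the complex of the two partners. This step's numbers are for its endo transition state. By bond order is meant the Wiberg bond order in the IAO basis.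

With those in hand, we can walk along the path from the reactant end. Where does the transition state lie? The transition state lies at 52% of the stretch of the path in which the bonds change. Judged by how far the bond changes have come, the transition state is early. Along the path the bonds change in one stage.

How long are N9-C2 and N7-C1 at that saddle point, and what bond orders do they have? 52% into the stretch of the path in which the bonds change, the electronic energy at B3LYP-D3(BJ)/def2-SVP in the gas phase stands at 10.3 kcal/mol above the complex of the two partners; N9-C2 is 2.14 Å long (bond order 0.38), N7-C1 is 2.19 Å long (0.28).

How high is the barrier? The saddle point carries a barrier of 10.3 kcal/mol in electronic energy above the complex of the two partners at B3LYP-D3(BJ)/def2-SVP in the gas phase. Right beside it stands a barrier of 15.5 kcal/mol in electronic energy above the complex of the two partners at ωB97M-V/def2-TZVP//B3LYP-D3(BJ)/def2-SVP in the gas phase.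

Now cross the saddle point and look again at N9-C2 and N7-C1, the two new bonds. 99% into the stretch of the path in which the bonds change, the electronic energy at B3LYP-D3(BJ)/def2-SVP in the gas phase stands at 21.9 kcal/mol below the complex of the two partners; N9-C2 is 1.50 Å long (bond order 0.97), N7-C1 is 1.64 Å long (0.84).

The point at 99% of that stretch is not the path's end: its energy stands 17.2 kcal/mol above the minimum at the product end of the path. The step as a whole has a reaction energy in electronic energy between the minima at the two ends of the path at B3LYP-D3(BJ)/def2-SVP in the gas phase that comes to -39.1 kcal/mol.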